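Start from the drawing: `O=C[C:8](=[CH2:5])[CH2:6][N:1]=[N+:3]=[N-:9]>>O=C[C:8]([CH2:5][N:9]=[N+:3]=[N-:1])=[CH2:6]`. On the left, C6 is a methylene carbon joined to C8 and carrying the azide chain through N1, the chain running N1, N3, N9. C5 is a methylene end, double-bonded to C8. C8 is the middle carbon of this allyl unit, holds no hydrogen, and bears the aldehyde group, whose carbonyl carbon is bonded straight to it. As drawn, from left to right, this step is a [3,3]-sigmatropic shift of an allylic azide (Winstein rearrangement). The molecules on the two sides of this step are the same, though atoms have changed places: the step is degenerate. N9, the terminal nitrogen, bonds to C5: N9-C5 forms and N1-C6 breaks in the same step. C6-C8 rises to a double bond and C8-C5 drops to a single bond. The formal plus charge stands on N3; the formal minus stands on N9 in the reactant and on N1 in the product. N1 ends as the terminal nitrogen of the chain, and C6 as the methylene end. Barriers are heights above the reactant at its lowest located minimum; the level is B3LYP-D3(BJ)/def2-SVP throughout, and the kind of energy is electronic; a solvent model enters by single points alone, on the geometries optimised in the gas phase. From the gas phase to a conductor-like polarizable continuum model of acetonitrile this step's barrier goes from 27.6 kcal/mol to 25.7 kcal/mol, a shift of -1.9 kcal/mol with the change of medium. With 140 steps of this class counted, a median shift of -1.7 kcal/mol is found, and a span of -2.6 kcal/mol to -0.7 kcal/mol for eight of ten; this step is one of the counted; it lies within that span. Should a further step of the class come up, the class's rule gives that step's barrier in the conductor-like model of acetonitrile as the one in the gas phase less 1.7 kcal/mol, the margin being 1.0 kcal/mol, the span's greatest distance from the median; no error of a continuum model is in that margin, only the spread of the shift; at 1.0 kcal/mol the margin is over half of the median's 1.7 kcal/mol: the rule says which way the barrier shifts rather than how far. With this step's own numbers the rule reads 27.6 kcal/mol less 1.7 kcal/mol, or 25.9 kcal/mol, beside 25.7 kcal/mol computed in the conductor-like model of acetonitrile, and that leaves 0.2 kcal/mol, inside the margin; had nothing been taken off, 1.9 kcal/mol would lie between the two.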